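I start with the ring in which the bonds change. At the saddle point the reacting atoms form a ring of six atoms. I trace it from the labelled reactant `[H]/N=[c:1]1\[n:2][c:8]1[O:3][CH:7]=[CH2:4]`. C1 is bonded to C8 inside a small ring of three atoms, which N2 completes. C8 carries O3. O3 is bonded to C7, and C7 is double-bonded to the methylene end C4. The loop is C1, N2, C8, O3, C7, C4 and back to C1.

Now I commit to the bond changes. C4-C1 forms. C8-O3 breaks. That moves the vinyloxy fragment's point of attachment from oxygen to carbon. C4-C7 drops to a single bond. C7-O3 rises to a double bond, so an aldehyde group appears. One thing is left. C1-N2 breaks, so the small ring opens. C8-N2 gains multiple-bond character and ends as a cyano group. The imine nitrogen on C1 with its hydrogen stays as it is. The product is `[H]/N=C(\C#N)CC=O`.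

That settles the connectivity. What remains open is the energy. How high is the climb to this saddle point? How much does the number move when the same structures are evaluated with another functional and basis set? I need a convention before any number: unless something else is named, an energy here is an electronic energy at B3LYP-D3(BJ)/def2-SVP in the gas phase, and a barrier is counted from the minimum at the reactant end of the path.

I take the geometry's own level as my starting point. There the calculation gives a 27.5 kcal/mol barrier in electronic energy above the minimum at the reactant end of the path at B3LYP-D3(BJ)/def2-SVP in the gas phase. For the whole step it gives a reaction energy of -46.4 kcal/mol in electronic energy between the minima at the two ends of the path at B3LYP-D3(BJ)/def2-SVP in the gas phase.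

Next I take the same functional with the dispersion term removed. The calculation gives a 28.6 kcal/mol barrier in electronic energy above the minimum at the reactant end of the path at B3LYP/def2-SVP//B3LYP-D3(BJ)/def2-SVP in the gas phase. As for the term itself, at B3LYP-D3(BJ)/def2-SVP, in electronic energy, the D3(BJ) dispersion term lowers the barrier, counted from the minimum at the reactant end of the path, by 1.1 kcal/mol. The reaction energy comes out as a reaction energy of -45.7 kcal/mol in electronic energy between the minima at the two ends of the path at B3LYP/def2-SVP//B3LYP-D3(BJ)/def2-SVP in the gas phase.

Then I change the functional and the basis set. The calculation gives a 33.6 kcal/mol barrier in electronic energy above the minimum at the reactant end of the path at ωB97M-V/def2-TZVP//B3LYP-D3(BJ)/def2-SVP in the gas phase. For the two ends it gives a reaction energy of -47.0 kcal/mol in electronic energy between the minima at the two ends of the path at ωB97M-V/def2-TZVP//B3LYP-D3(BJ)/def2-SVP in the gas phase. What is the shift in the barrier against my starting point? By the calculation, going from B3LYP-D3(BJ)/def2-SVP to ωB97M-V/def2-TZVP//B3LYP-D3(BJ)/def2-SVP, in electronic energy in the gas phase, raises the barrier, counted from the minimum at the reactant end of the path, by 6.1 kcal/mol.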